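`N#C[c:8]1[cH:4][cH:2]o[cH:3]1.C1CC1[CH:6]=[O:9]`

What does the group on C8 do to the exo cycloaddition of a furan with the aldehyde `[O:9]=[CH:6]C1CC1`, when the cyano furan `N#C[c:8]1[cH:4][cH:2]o[cH:3]1` is set beside the methoxy furan `COc1ccoc1`?

In both furans the ring oxygen is flanked by C2 and C3, C3 is joined to C8, and C4 links C8 back to C2. The aldehyde brings C6, which bears the cyclopropyl ring, and O9. Two bonds form, C3-C6 and C2-O9, and C6-O9 drops to a single bond while C8-C4 rises to a double bond. The varied group sits on C8, an atom at which no new bond forms, and right next to C3, an atom at which one does.

The forecaster reasoned that C3 would attack the carbonyl carbon C6, with the furan supplying the electrons. A methoxy group on C8 should push electron density onto C3, and it should also raise the filled frontier orbital of the furan toward the empty orbital of the carbonyl. A cyano group on C8 should pull density away from C3, and it should lower that filled orbital. The forecaster expected the methoxy member to have the lower barrier, and it guessed a definite size for the gap between the two members.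

What follows is electronic energy at ωB97M-V/def2-TZVP on geometries from B3LYP-D3(BJ)/def2-SVP in the gas phase wherever nothing else is named, with each barrier counted from the separated molecules. On the direction of the effect, the blind forecast that the methoxy member would have the lower barrier holds: the barrier in electronic energy above the separated molecules at ωB97M-V/def2-TZVP//B3LYP-D3(BJ)/def2-SVP in the gas phase for the methoxy member, 22.7 kcal/mol, is lower than that for the cyano member, 29.4 kcal/mol. The blind forecast of 5.0 kcal/mol for the gap by which the methoxy member would lie below the other, both barriers taken in electronic energy above the separated molecules at ωB97M-V/def2-TZVP//B3LYP-D3(BJ)/def2-SVP in the gas phase, came out 1.7 kcal/mol too small, which counts as a hit. In the calculation, the barrier in electronic energy above the separated molecules at ωB97M-V/def2-TZVP//B3LYP-D3(BJ)/def2-SVP in the gas phase of the cyano member lies 6.7 kcal/mol above that of the methoxy member.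

Now to the two transition states. The charges are IAO charges and the bond orders are of Wiberg's kind, in the IAO basis, at B3LYP-D3(BJ)/def2-SVP. The group stands next to C3. The bond to ask about next is C3-C6, the one that C3 makes to the aldehyde. C3-C6 at the transition state of the cyano member, 1.87 Å, is longer than that bond at the transition state of the methoxy member, 1.83 Å. Then comes C2-O9, at the ring carbon joined to C4. C2-O9 at the transition state of the cyano member, 1.99 Å, is shorter than that bond at the transition state of the methoxy member, 2.07 Å. Within each member the two new bonds can be set against each other. At the transition state of the cyano member, C2-O9 is less advanced than C3-C6, and at the transition state of the methoxy member, C2-O9 is less advanced than C3-C6. On the path as a whole, the transition state is central in both members. For the end of the step, the reaction energy in electronic energy between the separate, relaxed molecules of the two sides at ωB97M-V/def2-TZVP//B3LYP-D3(BJ)/def2-SVP in the gas phase for the cyano member, 4.6 kcal/mol, is higher than that for the methoxy member, -1.5 kcal/mol.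

Now the charges at the reacting atoms. The two members are about the same in the charge on C2 and the charge on C6, all at the transition state. O9 is the atom that the aldehyde offers to C2. The charge on O9 at the transition state of the cyano member, -0.47 e, is more positive than that at the transition state of the methoxy member, -0.52 e. Does the charge on O9 go along with the barrier in this pair?

In this pair the lower barrier in electronic energy above the separated molecules at ωB97M-V/def2-TZVP//B3LYP-D3(BJ)/def2-SVP in the gas phase goes with the more negative charge on O9 at the transition state.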